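`C/[N:1]=[N+:4](\C)[N-:2]C(=O)C(F)(F)F.N#CC[C:7]#[CH:9]>>C[N:1]1[N:4](C)[N:2](C(=O)C(F)(F)F)[C:7](CC#N)=[CH:9]1`

`C/[N:1]=[N+:4](\C)[N-:2]C.N#CC[C:7]#[CH:9]>>C[N:1]1[N:4](C)[N:2](C)[C:7](CC#N)=[CH:9]1`

As drawn, from left to right, either reaction is a 1,3-dipolar cycloaddition of an azimine to an alkyne.

In the trifluoroacetyl member and the methyl member alike, the alkyne is the same molecule, a terminal alkyne whose internal carbon C7 bears a cyanomethyl group and whose end carbon C9 bears a hydrogen. The azimine is built on a chain of three nitrogen atoms in both members. N1 carries a methyl group and is drawn double-bonded to N4; N4 carries a second methyl group and the formal positive charge; N2 is joined to N4 by a single bond and carries the formal negative charge. The bond changes are common to both members. Two bonds form, N1-C9 and N2-C7, each between an end of the nitrogen chain and an alkyne carbon. N1-N4 drops to a single bond, and C9-C7, drawn triple in the alkyne, is drawn double in the product. No bond is drawn as breaking. The one change between the members is the group on N2, an atom that receives a new bond: the trifluoroacetyl member has a trifluoroacetyl group there, attached through its carbonyl carbon, and the methyl member has a methyl group. Each product is a ring of five atoms, N1, N4, N2, C7 and C9, carrying no formal charge, with a methyl group on N1 and on N4, the cyanomethyl group on C7, and the member's own group on N2.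

Each structure is the one optimised at B3LYP-D3(BJ)/def2-SVP, whatever the level of its energy; which barrier is the lower is said only for gaps over 1.0 kcal/mol; the two barriers have the same kind of zero: the separated molecules; electronic energy and the gas phase apply to every barrier here.

The trifluoroacetyl member comes to a barrier of 11.7 kcal/mol at B3LYP/def2-SVP, the methyl member to one of 20.5 kcal/mol: the trifluoroacetyl member has the lower barrier, by 8.8 kcal/mol.

At B3LYP-D3(BJ)/def2-SVP the barrier is 2.1 kcal/mol for the trifluoroacetyl member and 11.6 kcal/mol for the methyl member, a gap of 9.5 kcal/mol with the trifluoroacetyl member as the lower.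

Set against B3LYP/def2-SVP, B3LYP-D3(BJ)/def2-SVP moves the trifluoroacetyl member's barrier by -9.6 kcal/mol and the methyl member's by -8.9 kcal/mol: the gap (the methyl member's barrier less the trifluoroacetyl member's) goes from +8.8 kcal/mol to +9.5 kcal/mol and so moves by 0.7 kcal/mol.

Among 354 counted pairs that 297 reactions of the class form, the median size of a barrier's move is 8.6 kcal/mol, that of a gap's move 0.4 kcal/mol; 0.8 kcal/mol or less is the move of eight gaps in ten; of the 214 pairs whose gap is called at B3LYP/def2-SVP, the order at B3LYP-D3(BJ)/def2-SVP is the same in 196, the reverse in 2 and too close to call in 16; this pair is among those counted.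

Where a further pair of the class comes in, the gap at B3LYP/def2-SVP stands for the gap at B3LYP-D3(BJ)/def2-SVP, give or take 0.8 kcal/mol in eight cases of ten; the barriers themselves move at least twice as far: 8.6 kcal/mol in the median against 0.4 kcal/mol; the 0.8 kcal/mol comes from the spread of the gaps' moves and says nothing of the error of either level.

With 0.7 kcal/mol, the move of this pair's gap lies within the allowance of 0.8 kcal/mol; the order of the two holds, with the trifluoroacetyl member the lower at B3LYP/def2-SVP as at B3LYP-D3(BJ)/def2-SVP.

How often such an estimate holds was counted on some computed cases of the class; for further cases it may hold less often.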